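Around the reacting atoms of `N[O:1][CH3:3].C/[CH:2]=[CH:7]\N>>C[CH:2]([C@@H:7](N)[O:1]N)[CH3:3]`, the drawing shows an amino group on O1, a methyl group on C2 and an amino group on C7. The class of this step gathers steps that start from two molecules, drawn from a public data set and recomputed alike, in each of which, as here, a carbon-carbon bond forms, a carbon-oxygen bond forms, a carbon-oxygen bond breaks and a carbon-carbon double bond becomes a single bond. Of a structure only the changing bonds, and which of them have an atom in common, decide on membership; 10 non-hydrogen atoms is the largest member's size. Methoxyamine, `[CH3:3][O:1]N`, has O1 between that amino group and the methyl carbon C3, which carries three hydrogens. The enamine `C/[CH:2]=[CH:7]\N` joins C2 and C7 by a double bond, with its methyl and amino groups drawn cis and one hydrogen on each of these two carbons. In this step C3-O1 breaks and C3-C2 forms, which places the methyl carbon of methoxyamine on the alkene carbon that bears the methyl group. On the other alkene carbon, O1-C7 forms, and C7-C2 drops to a single bond. At the saddle point the reacting atoms C3, O1, C7 and C2 form a ring of four atoms. In the product `C[CH:2]([CH3:3])[C@@H:7](N)[O:1]N`, C2 bears two methyl groups and a hydrogen, and C7 bears an amino group, a hydrogen and the aminooxy oxygen O1, as a stereocentre of drawn configuration. Both barriers are electronic energies in the gas phase, counted from the separated molecules, on geometries from B3LYP-D3(BJ)/def2-SVP. Between B3LYP-D3(BJ)/def2-SVP and ωB97M-V/def2-TZVP this step's barrier moves by +8.4 kcal/mol: from 65.4 kcal/mol to 73.8 kcal/mol. Eight of ten of the 179 steps of its class computed alike show a move between +2.7 kcal/mol and +9.2 kcal/mol, with a median of +5.3 kcal/mol: this step lies inside that span. The barrier at ωB97M-V/def2-TZVP of a next step computed alike is estimated by its barrier at B3LYP-D3(BJ)/def2-SVP with the class's median added, give or take 3.9 kcal/mol: it held in eight of ten or more of these steps. With nothing added this step's barriers at B3LYP-D3(BJ)/def2-SVP and at ωB97M-V/def2-TZVP lie 8.4 kcal/mol apart; the sum with the median, 70.7 kcal/mol, is 3.1 kcal/mol off, within the allowance. This step is one of the 179 steps counted.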